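`Br/[C:1](=[CH:4]/[CH:2]=[CH2:7])[CH:9]=[CH2:8]`

Bromine and a vinyl arm both sit on C1 here: `Br/[C:1](=[CH:4]/[CH:2]=[CH2:7])[CH:9]=[CH2:8]>>Br[C:1]1=[CH:9][CH2:8][CH2:7][CH:2]=[CH:4]1`. As drawn, from left to right, this step is a 6 pi electrocyclic ring closure. Reading the reactant along its chain gives six carbons, in the order C8, C9, C1, C4, C2, C7, with three double bonds: C8 to C9, C1 to C4, and C2 to C7. C7 and C8 are the two chain ends, both bare methylene groups with no substituent. C9, C4 and C2 each bear one hydrogen. The bromine stands on neither end: C1 lies two bonds from C8 along one arm and three bonds from C7 along the other. Worth noting from the drawing: bromine and C2 stand on opposite sides of the double bond between C1 and C4, which leaves C9 and C2 on the same side of it. One bond forms, C7-C8, joining the two chain ends. C7-C2 drops to a single bond. C4-C1 drops to a single bond. C9-C8 drops to a single bond. C2-C4 rises to a double bond, and C1-C9 rises to a double bond, all in the same step. No bond breaks, and the carbon-bromine bond is absent from the list of changes. New in the product is a ring of six carbons, closed by C7-C8: C7 and C8 now each bear two hydrogens as ring methylenes, and the bromine now stands on C1, a double-bond carbon of the ring. Geometries from B3LYP-D3(BJ)/def2-SVP; on them electronic energies in the gas phase, barriers from the reactant at its lowest located minimum. 29.3 kcal/mol at B3LYP/def2-SVP, 27.7 kcal/mol at B3LYP-D3(BJ)/def2-SVP: this step's barrier moves by -1.6 kcal/mol between the two. The 171 steps of its class computed alike show -1.5 kcal/mol in the median for that change, eight of ten between -3.3 kcal/mol and -1.0 kcal/mol: this step lies inside that span. Add the class's median to a barrier at B3LYP/def2-SVP: in eight of ten or more of these steps the sum lay within 1.8 kcal/mol of the barrier at B3LYP-D3(BJ)/def2-SVP; on a next step of the class allow for as much. For this step too the sum came within the allowance: 27.8 kcal/mol, 0.1 kcal/mol from its barrier at B3LYP-D3(BJ)/def2-SVP.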